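Case A: `C[CH2:2][N:7]([c:5]1c(N2CCN(C(=O)c3cc4ccccc4[nH]3)CC2)ncc[cH:4]1)[C:6](=[O:1])[CH3:3]`. I begin at the far end, on the indole. Its ring carbon beside the ring nitrogen carries a carbonyl group. That carbonyl sits on a piperazine ring. The opposite piperazine nitrogen sits on a pyridine ring, at the carbon beside the ring nitrogen. The neighbouring ring carbon is C5. C5 holds N7. N7 holds an ethyl group through C2 and an acetyl group through C6. C6 bears O1 and the methyl carbon C3. I have reached the moving part, C6-N7.

Case B: `CC[CH2:14][N:11]([C:8](=[O:9])[c:13]1cccc[cH:10]1)[c:15]1scc(-c2ccccc2)[n:12]1`. I begin at the phenyl group on the thiazole ring. Its ring carbon stands beside N12. N12 leads to C15, which lies between N12 and the ring sulfur. C15 holds N11. N11 holds a propyl chain through C14 and a benzoyl group through C8. C8 bears O9 and the phenyl carbon C13. I have reached the moving part again, C8-N11.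

I set the two side by side. Each nitrogen holds a carbonyl carbon, a chain carbon and an aromatic ring carbon. C6 bears a methyl group, and C8 bears a phenyl ring. N7 holds an ethyl chain, and N11 holds a propyl chain. The ring on N7 is a pyridine with a piperazine beside C5. The ring on N11 is a thiazole, with N12 and sulfur on either side of C15.

In each the step is a turn about the carbon-nitrogen bond of an N-aryl amide. Where do the numbers come from? Both energies and geometries are those of OrbMol v2, which is a neural network potential.

I follow case A first, watching the groups on N7. In the first minimum C2 of case A stands on the side of O1, and in the second minimum C5 does. In the first minimum the torsion O1-C6-N7-C2 of case A is about -10°, at the saddle point 78°, in the second minimum about 170°. The torsion angle O1-C6-N7-C5 of case A moves from about 180° through -52° at the transition state to about 5°. At the saddle point both groups on N7 of case A lean toward O1, one on each face of the carbonyl plane. Next I check the bond that turns. C6-N7 of case A goes from 1.38 Å in the first minimum to 1.45 Å at the saddle and to 1.38 Å in the second minimum. In the first minimum C6-C3 of case A is 1.51 Å, at the transition state 1.50 Å, in the second minimum 1.51 Å. I look at the nitrogen and its ring. The sum of the three bond angles at N7 of case A goes from 359° in the first minimum to about 340° at the transition state and to 359° in the second minimum. The twist about N7-C5 (zero when flat) of case A moves from about 55° through about 60° at the saddle to about 55°.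

Now the energies. Gas-phase electronic energy is meant, counted from the starting form. The path crosses a saddle point 16.6 kcal/mol above the start for case A. Each barrier comes from one starting conformer only. The step of case A ends 4.6 kcal/mol above its start. That leaves 12.0 kcal/mol for the reverse step of case A.

I turn to the second amide. C15 and C14 of case B trade places: C15 is on the side of O9 in the first minimum, C14 in the second minimum. The torsion O9-C8-N11-C14 of case B goes from about 165° in the first minimum to 77° at the saddle and to about 10° in the second minimum. In the first minimum the torsion angle O9-C8-N11-C15 of case B is about 0°, at the transition state -77°, in the second minimum about -160°. At the saddle point both groups on N11 of case B lean toward O9, one on each face of the carbonyl plane. At the transition state C8-N11 of case B comes to 1.44 Å; it is 1.38 Å in the first minimum and 1.38 Å in the second minimum. C8-O9 of case B goes from 1.22 Å in the first minimum to 1.20 Å at the saddle and to 1.22 Å in the second minimum. At the transition state the sum of the three bond angles at N11 of case B comes to about 355°; it is 359° in the first minimum and 359° in the second minimum. C8-C13 of case B turns as well on the way. At the saddle point the twist about C8-C13 (zero when flat) of case B comes to about 5°; it is about 65° in the first minimum and about 40° in the second minimum. N11-C15 of case B turns as well on the way. At the transition state the departure from flat about N11-C15 of case B comes to about 10°; it is about 10° in the first minimum and about 50° in the second minimum. Here I find a saddle point 11.4 kcal/mol above the start for case B. The end of case B lies 1.7 kcal/mol above the start. I read a barrier of 9.7 kcal/mol for the way back of case B.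

Which case climbs further? From case B to case A the barrier goes up by 5.2 kcal/mol. I look back at both drawings. These molecules differ in more than the groups beside the axis. Case A carries a piperazine and an indole, and case B carries a phenyl group on its thiazole. A single saddle point was located for each molecule, and more may exist. I add one last note on the numbers. OrbMol v2 was trained to match ωB97M-V with def2-TZVPD.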